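In `c1ccc(-[c:11]2[c:7]([O:5][CH2:4][CH:1]=[CH2:2])cc[cH:10][cH:3]2)nc1>>C1=C[CH:10]=[CH:3][C@:11](c2ccccn2)([CH2:2][CH:1]=[CH2:4])[C:7]1=[O:5]`, the bond C11-C2 forms and the bond O5-C4 breaks. C11 is the ring carbon that carries the pyridyl group, and C7 next to it carries O5. The three-carbon chain C4, C1, C2 starts out attached to O5 through C4 and ends up attached to C11 through C2, so C11 ends up bonded to four carbons.

The step drawn here, read from left to right, is a Claisen-type [3,3]-sigmatropic rearrangement of an allyl vinyl or allyl aryl ether, sulfide or amine.

What becomes of the bonds around these two? In the drawn product, C7-O5 rises to a double bond and C4-C1 rises to a double bond, while C1-C2 drops to a single bond. In the six-membered ring, C11-C7 and C3-C11 each drop to a single bond, and C10-C3 rises to a double bond.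

Where do the structures come from? The saddle point and the minima on both sides were optimised at B3LYP-D3(BJ)/def2-SVP in gas phase, and the two other levels here are single points on those structures. At the saddle point, six of the eight labelled atoms form a ring, and its shape is a chair.

How high is the barrier, and how far does its number differ from level to level? For the energies, what follows is electronic energy at B3LYP-D3(BJ)/def2-SVP in the gas phase, with each barrier counted from the reactant at its lowest located minimum, wherever nothing else is named.

The step has to pass a barrier that comes to 30.9 kcal/mol in electronic energy above the reactant at its lowest located minimum at B3LYP-D3(BJ)/def2-SVP in the gas phase. The first single-point level returns a barrier that comes to 39.1 kcal/mol in electronic energy above the reactant at its lowest located minimum at ωB97X-D/def2-SVP//B3LYP-D3(BJ)/def2-SVP in the gas phase. The second single-point level returns a barrier that comes to 36.0 kcal/mol in electronic energy above the reactant at its lowest located minimum at ωB97X-D/6-311+G(d,p)//B3LYP-D3(BJ)/def2-SVP in the gas phase.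

What separates the two ends of the path? The calculation assigns the step a reaction energy of 14.4 kcal/mol in electronic energy between the reactant and the product, each at its lowest located minimum at B3LYP-D3(BJ)/def2-SVP in the gas phase. From the first single-point level comes a reaction energy of 12.9 kcal/mol in electronic energy between the reactant and the product, each at its lowest located minimum at ωB97X-D/def2-SVP//B3LYP-D3(BJ)/def2-SVP in the gas phase. From the second comes a reaction energy of 10.2 kcal/mol in electronic energy between the reactant and the product, each at its lowest located minimum at ωB97X-D/6-311+G(d,p)//B3LYP-D3(BJ)/def2-SVP in the gas phase.

What is the size of each shift in the barrier? For the first of the single-point levels, set against B3LYP-D3(BJ)/def2-SVP, ωB97X-D/def2-SVP//B3LYP-D3(BJ)/def2-SVP raises the barrier, counted from the reactant at its lowest located minimum, by 8.2 kcal/mol; both barriers are in electronic energy in the gas phase. For the second of them, set against B3LYP-D3(BJ)/def2-SVP, ωB97X-D/6-311+G(d,p)//B3LYP-D3(BJ)/def2-SVP raises the barrier, counted from the reactant at its lowest located minimum, by 5.1 kcal/mol; both barriers are in electronic energy in the gas phase.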